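`O=CC[C:5](CC=O)=[O+:6][O-:2].C1CC1C[OH:8]`

C5 is the carbon of the carbonyl oxide, and two identical arms sit on it: each is a methylene group that ends in an aldehyde group. C5 is double-bonded to O6, which bears a formal positive charge. O6 is joined in turn to O2, the terminal oxygen, which bears a formal negative charge. The partner is an alcohol. O8 carries H8 and a methylene group. That methylene group stands on a cyclopropane ring, a ring of three carbons.

The reaction as drawn is `O=CC[C:5](CC=O)=[O+:6][O-:2].C1CC1C[OH:8]>>O=CC[C:5](CC=O)([O:6][OH:2])[O:8]CC1CC1`. As drawn, from left to right, this step is an addition of the O-H bond of a single water or alcohol molecule across a carbonyl oxide, computed in the gas phase.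

Reading the two sides against each other, two bonds form and one breaks. C5-O8 is a new bond, O2-H8 is a new bond, and O8-H8 breaks. C5-O6 drops to a single bond. On the right, C5 holds four single bonds: to the two arms, to O6 and to O8. The chain from C5 through O6 and O2 ends in H8. Both aldehyde groups and the cyclopropane ring are drawn alike on the two sides.

Here the level is B3LYP-D3(BJ)/def2-SVP in the gas phase, energies are told in electronic energy and a barrier is measured from the complex of the two partners, save where something else is named. By bond order is meant the Wiberg bond order in the IAO basis, by charge the IAO charge.

Along the path the atoms to look at are C5, O8, O2 and H8. Once 3% of the stretch of the path in which the bonds change lies behind, the electronic energy at B3LYP-D3(BJ)/def2-SVP in the gas phase has come to 5.6 kcal/mol above the complex of the two partners; C5-O8 measures 2.30 Å (bond order 0.12), O2-H8 measures 1.78 Å (0.12), O8-H8 measures 1.00 Å (0.75).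

The path runs in one stage. Where does the transition state lie? The transition state comes at 37% of the stretch of the path in which the bonds change. Is it early or late by the bond orders? Early or late is judged here by the bond orders: on average the three forming and breaking bonds have come 28% of their way at the transition state (early under 40%, late over 60%), which makes it early; the place on the way, in per cent of the stretch, is a second measure.

How high does it stand? The climb comes out as an 8.1 kcal/mol barrier above the complex of the two partners, in electronic energy at B3LYP-D3(BJ)/def2-SVP in the gas phase. Beside it stands a 6.5 kcal/mol barrier above the complex of the two partners, in electronic energy at ωB97M-V/def2-TZVP//B3LYP-D3(BJ)/def2-SVP in the gas phase.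

H8 is the atom that moves between two oxygens: it is bound to O8 on the left and to O2 on the right. Do O2-H8 and O8-H8 change together or one after the other? Along the path O2-H8 and O8-H8 change together. And at the transition state, which of these two has come further? At the transition state, O2-H8 and O8-H8 are about equally far along.

C5-O8 joins the two partners. At what point of the stretch is each of the three bonds half changed? C5-O8 is half changed at 46% of the stretch of the path in which the bonds change, O2-H8 is half changed at 46% of that stretch, and O8-H8 is half changed at 47% of that stretch.

Beyond the transition state, C5-O8, O2-H8 and O8-H8 are the bonds to look at again. Once 78% of the stretch of the path in which the bonds change lies behind, the electronic energy at B3LYP-D3(BJ)/def2-SVP in the gas phase has come to 13.9 kcal/mol below the complex of the two partners; C5-O8 measures 1.61 Å (bond order 0.81), O2-H8 measures 0.99 Å (0.74), O8-H8 measures 1.66 Å (0.12).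

The path goes on beyond the point at 78% of that stretch: the energy there is still 13.4 kcal/mol above the minimum at the product end of the path. The calculation gives a reaction energy that comes to -27.3 kcal/mol between the minima at the two ends of the path, in electronic energy at B3LYP-D3(BJ)/def2-SVP in the gas phase.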